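Take the drawing you asked about: `[Au+:4]<-1(<-[C:2]2N(c3c(cccc3C)C)C=CN2c2c(C)cccc2C)<-[C:6](C)#[C:7]1c1cccc(c1[NH2:1])C(=[O:3])NNC(=O)c1ccc(-n2cccc2)cc1>>[Au:4](<-[C:2]1N(c2c(cccc2C)C)C=CN1c1c(C)cccc1C)[C:7]1c2c([NH2+:1][C:6]=1C)c(C(NNC(c1ccc(-n3cccc3)cc1)=O)=[O:3])ccc2`. Begin at the far end, at the pyrrole ring, whose nitrogen sits on a benzene ring. That ring carries a carbonyl, then come the linked nitrogens of a hydrazide, then the carbonyl with O3, which sits on another benzene ring. Beside that carbonyl stands N1, an amino nitrogen bearing H1, and beside N1 comes the alkyne, with C7 on the ring and a methyl group on C6. The alkyne carbons hold Au4 side-on, and Au4 also bonds C2. The step is the closure of a five-membered ring by a neighbouring heteroatom on a gold-bound alkyne. The ligands of Au4 at the start include a dixylyl imidazolylidene carbene. Both energies and geometries were taken from a neural network potential named OrbMol v2. The whole is a singly charged cation, treated without a counterion. As drawn, C6-N1 forms, and Au4-C6 breaks.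

The forecaster had the drawing, the kind of step, the method and a note on the starting form, but no number. The forecaster took gold under the strongly donating carbene for a moderate activator, with the xylyl flanks too far from N1 to matter much. N1 looked like a poor nucleophile, an aniline nitrogen with its lone pair spread into the ring and pulled further by the acyl group beside it, and its hydrogen bond to O3 had to weaken as it turned toward C6. The forecaster reasoned that the rigid aryl frame strained the ring closure and that the methyl on C6 added a little hindrance, and it expected a moderate barrier, above that of a plain aniline. In the product, the forecaster weighed a strong bond from gold to the vinyl carbon C7 and the new carbon to nitrogen bond against a bare ammonium centre, helped by a hydrogen bond from N1 to O3 yet hurt by the acyl group and a ring not yet aromatic, and settled on mild exothermicity. It judged that a weak nucleophile with that little driving force called for a saddle point central to slightly late, with gold slipping toward C7.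

OrbMol v2 approximates ωB97M-V/def2-TZVPD; a small network trained at this level on like steps corrected the electronic energies. The electronic energies hold no zero-point energy. Barriers count from the first minimum, in gas-phase electronic energy. The computation yields a barrier of 14.0 kcal/mol. A single initial conformer stands behind the barrier. On the barrier the forecaster said 16.0 kcal/mol, which is 2.0 kcal/mol too high. The step ends 11.4 kcal/mol below its start. On the end minus the start the forecaster offered -6.0 kcal/mol, which is 5.4 kcal/mol too high.

Now the geometry. Au4-C7 comes to 2.08 Å in the transition state, against 2.23 Å in the first minimum and 2.04 Å in the second minimum. At the transition state C7-C6 stands at 1.26 Å; it is 1.23 Å in the first minimum and 1.34 Å in the second minimum. The angle Au4-C7-C6 runs from 74° in the first minimum to 102° in the transition state and to 129° in the second minimum. The angle C2-Au4-C7 is 179° in the transition structure and 177° in the second minimum. The distance H1···O3 goes from 1.9 Å through 2.0 Å at the saddle to 2.3 Å. At the transition state C6-N1 is 2.28 Å, in the second minimum 1.50 Å. For C6-N1 in the transition state the forecast was 2.00 Å, 0.28 Å too short. In the first minimum Au4-C6 is 2.24 Å, at the transition state 2.65 Å, in the second minimum 3.06 Å. The guess of 2.65 Å for Au4-C6 in the transition state met the computed value.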